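Let us put the step on the board and start with the groups: `CC(C)(C)/[CH:2]=[CH:7]/[CH2:6][Si:5](F)(F)F>>CC(C)(C)[C@H:2]([CH:7]=[CH2:6])[Si:5](F)(F)F`. Si5 carries three fluorines. C6 is a methylene carbon, bonded to Si5 and to C7. C2 carries a tert-butyl group and one hydrogen, and C7 stands between C2 and C6 with one hydrogen of its own. As drawn, from left to right, this step is a 1,3-silyl shift of an allylsilane.

Now the bonds. Si5-C2 forms and Si5-C6 breaks. C7-C2 drops to a single bond, and C6-C7 rises to a double bond. The silicon has to leave one end of this three-carbon chain and arrive at the other end, the one that bears the tert-butyl group. That gives us our questions. How long are the two bonds to silicon at the transition state? How far has each one come? Does charge collect on the carbons as the silicon moves? How high is the climb, and where does the step end?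

We take our anchors from the two ends of the path: Si5-C6 at 1.85 Å at the reactant end of the path and Si5-C2 at 1.86 Å at the product end of the path. The optimised transition state has lengths of 2.16 Å for Si5-C2 and 2.15 Å for Si5-C6 at the transition state.

Bond orders come next, and the bond orders are of Wiberg's kind, in the IAO basis and the charges are IAO charges, at B3LYP-D3(BJ)/def2-SVP. For the two bonds to silicon we find Si5-C2 with a bond order of 0.36 at the transition state and Si5-C6 with a bond order of 0.38. Along the carbon chain the structure has C6-C7 with a bond order of 1.27 and C7-C2 with a bond order of 1.29. How far along is each bond to silicon? Si5-C2 has covered 42% of the way to its product bond order. For the bond that breaks, Si5-C6 has covered 57% of the way to its product bond order. On average the two forming and breaking bonds stand at 50% of their change in bond order, with a synchronicity of 0.85 at the transition state.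

Where does this structure lie between reactant and product? The saddle point is central, and the path runs in one stage. What motion carries the system across? The structure has a single imaginary frequency of 383i cm-1, and of the stretching of the two forming and breaking bonds in the imaginary mode, Si5-C2 makes up 42%.

Now the charges on the chain ends. At the departure end we read C6 with a charge of -0.59 e at the reactant end of the path and C6 with a charge of -0.48 e at the transition state. At the arrival end we read C2 with a charge of -0.13 e at the reactant end of the path and C2 with a charge of -0.29 e at the transition state. The silicon itself has Si5 with a charge of 1.77 e at the reactant end of the path and Si5 with a charge of 1.75 e at the transition state.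

That leaves the energies. Barriers are counted from the reactant at its lowest located minimum; unless something else is named they are given in electronic energy, in the gas phase, at ωB97M-V/def2-TZVP//B3LYP-D3(BJ)/def2-SVP. The calculation puts the climb at a 47.0 kcal/mol barrier in electronic energy above the reactant at its lowest located minimum at ωB97M-V/def2-TZVP//B3LYP-D3(BJ)/def2-SVP in the gas phase. The step ends with a reaction energy of 3.7 kcal/mol in electronic energy between the separate, relaxed molecules of the two sides at ωB97M-V/def2-TZVP//B3LYP-D3(BJ)/def2-SVP in the gas phase.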